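We put on the board the drawing that set off the forecaster's first thought: `CO/[CH:9]=[CH:5]/COC/[CH:2]=[CH:1]/[C:3](Cl)=[CH2:7]>>CO[C@@H:9]1[CH2:7][C:3](Cl)=[CH:1][C@@H:2]2COC[C@H:5]21`.

The step drawn here, read from left to right, is an intramolecular Diels-Alder reaction.

The forecaster thought of C7, C3, C1 and C2 as the diene and of C5 and C9 as the double bond that meets it. Let us read off what the drawing gives anyone. Chlorine sits on C3 and the methoxy group sits on C9. A chain of a methylene, an ether oxygen and a second methylene ties C2 to C5. Two bonds form, C2-C5 and C7-C9. C3-C1 rises to a double bond, while C7-C3, C1-C2 and C9-C5 each drop to a single bond. The product as drawn carries a six-membered carbon ring fused to a five-membered ring with one oxygen in it.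

Now we follow the forecaster's reasoning from those structures. The forecaster reasoned that the methoxy group would make C5 the electron-rich end of the double bond. It reasoned that C9 would carry the positive character as the bonds form. It thought that the chlorine would lower the diene orbitals a little. The forecaster concluded that the two new bonds would form unevenly. It expected C2-C5 to be the shorter of the two, and it expected C7-C9 to stay long. The forecaster argued that the short chain would keep the diene and the double bond from an ideal parallel approach. It reasoned that this would put the barrier a little above that of an unlinked pair. It thought that the chain would hold the partners ready, and that this would pay back part of the cost. It pictured a central transition state, midway between reactant and product.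

So let us turn to the calculation and take the saddle point itself. It has a single imaginary frequency of 499i cm-1, and the path runs in one stage.

We begin with the bond inside the five-membered ring. The optimised structure has C2-C5 measuring 2.10 Å at the transition state. The forecast of 2.12 Å for C2-C5 proved 0.02 Å too long, which counts as a hit.

Now the bond that closes the carbon ring. Here the optimised structure has C7-C9 measuring 2.37 Å. The forecast of 2.48 Å for C7-C9 proved 0.11 Å too long, which counts as a hit.

For scale, the product has C2-C5 measuring 1.53 Å at the product end of the path and C7-C9 measuring 1.55 Å.

Lengths are one measure, and bond orders are another, so we need their definition on the board: the bond orders are of Wiberg's kind, in the IAO basis and the charges are IAO charges, at B3LYP-D3(BJ)/def2-SVP. At the saddle point we find a bond order of 0.41 for C2-C5 at the transition state and a bond order of 0.32 for C7-C9. The diene carbons carry a bond order of 1.36 for C3-C1, a bond order of 1.51 for C7-C3 and a bond order of 1.42 for C1-C2. Its partner shows a bond order of 1.40 for C9-C5.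

How far has each new bond come? C2-C5 stands at 43% of its change in bond order, and C7-C9 stands at 33% of its change in bond order. On average the two forming bonds stand at 38% of their change in bond order, and the saddle point has a synchronicity of 0.87 at the transition state. The blind forecast that the transition state would be central does not hold: the transition state is early.

What remains is the energy, and a convention belongs on the board for that: unless the sentence names something else, read every energy as electronic energy at PBE0-D3(BJ)/def2-SVP on geometries from B3LYP-D3(BJ)/def2-SVP in the gas phase and every barrier as measured from the minimum at the reactant end of the path. Across the whole step we get a reaction energy that comes to -39.0 kcal/mol between the minima at the two ends of the path, in electronic energy at PBE0-D3(BJ)/def2-SVP//B3LYP-D3(BJ)/def2-SVP in the gas phase.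

The climb to the saddle point comes out as a 24.6 kcal/mol barrier above the minimum at the reactant end of the path, in electronic energy at PBE0-D3(BJ)/def2-SVP//B3LYP-D3(BJ)/def2-SVP in the gas phase. The blind forecast of 23.0 kcal/mol for the barrier in electronic energy above the minimum at the reactant end of the path at PBE0-D3(BJ)/def2-SVP//B3LYP-D3(BJ)/def2-SVP in the gas phase proved 1.6 kcal/mol too low, which counts as a hit. On the same geometries the more reliable ωB97M-V/def2-TZVP gives this step a barrier of 32.3 kcal/mol and a reaction energy of -33.6 kcal/mol.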